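What can be read off the drawing alone? In the reactant `C[C@H:4](c1ccncc1)/[CH:9]=[CH:8]\[CH:2]=[CH2:1]` the carbon C4 carries four things: a methyl group, a pyridyl ring, the migrating hydrogen H4, and the chain that starts at C9. That chain runs from C9 over C8 and C2 to the terminal methylene C1, drawn with double bonds C9-C8 and C2-C1. In the product `C/[C:4](c1ccncc1)=[CH:9]/[CH:8]=[CH:2]\[CH3:1]` the hydrogen sits on C1, which is now a methyl end.

Which bonds must change for that? H4-C4 breaks and H4-C1 forms. Of the carbon chain, C4-C9 rises to a double bond, and so does C8-C2. C9-C8 drops to a single bond, and C2-C1 drops to a single bond as well.

What would one say with no number at hand? The forecaster pictured H4 passing between the two chain ends while the double bonds slide over, and it expected no intermediate on the way. The forecaster reasoned that hydrogen shifts of this kind are symmetric by nature, so the hydrogen should stand roughly midway between C4 and C1 at the top. From this it expected the loss of the old bond and the growth of the new one to go hand in hand, with a transition state of central character and a smooth path in one stage. For the height, the forecaster argued that a carbon bearing a ring and a methyl group should give up its hydrogen more easily than a plain one would. It also thought that the conjugated product should pull the barrier below that of the unsubstituted parent.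

Now the calculation, and what has to be fixed beforehand: what an energy means and what a bond order means. On energies, unless something else is named, an energy here is an electronic energy at B3LYP-D3(BJ)/def2-SVP in the gas phase, and a barrier is counted from the minimum at the reactant end of the path. On bonds, bond orders are Wiberg bond orders in the IAO basis.

Where does H4 stand near the reactant end of the path? The two distances from H4 to its carbon partners are the thing to look at: at 4% of the stretch of the path in which the bonds change the electronic energy at B3LYP-D3(BJ)/def2-SVP in the gas phase is 11.5 kcal/mol above the minimum at the reactant end of the path, with H4-C1 at 2.02 Å (bond order 0.05), H4-C4 at 1.11 Å (0.86).

How high is the top? The climb comes out as a 30.7 kcal/mol barrier in electronic energy above the minimum at the reactant end of the path at B3LYP-D3(BJ)/def2-SVP in the gas phase. On the same geometries a second method gives a 35.8 kcal/mol barrier in electronic energy above the minimum at the reactant end of the path at ωB97M-V/def2-TZVP//B3LYP-D3(BJ)/def2-SVP in the gas phase. Regarding the height, the blind forecast of 31.0 kcal/mol for the barrier in electronic energy above the minimum at the reactant end of the path at B3LYP-D3(BJ)/def2-SVP in the gas phase lies 0.3 kcal/mol over the calculated value and counts as a hit.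

And where on the path does that top lie? The blind forecast that the transition state would be central holds: judged by how far the bond changes have come, the transition state is central.

Next, the same two distances near the product end, where H4 is to be sought at C1: at 96% of the stretch of the path in which the bonds change the electronic energy at B3LYP-D3(BJ)/def2-SVP in the gas phase is 12.6 kcal/mol above the minimum at the reactant end of the path, with H4-C1 at 1.11 Å (bond order 0.89), H4-C4 at 2.04 Å (0.05).

Two questions remain, sequence and shape. As for the sequence, the blind forecast that the two bonds would change together along the path holds: along the path H4-C4 and H4-C1 change together. The forecast that the path would run in one stage holds: along the path the bonds change in one stage.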